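Notes to self, drawing first: `C[B@H-:8](CC#N)[N+:5](C)=[CH2:9]>>C[B:8](CC#N)[N:5](C)[CH3:9]`. B8 carries a methyl group, a cyanomethyl group, H8 and N5, and it is drawn with a formal negative charge. N5 carries a methyl group and the methylene end C9, with a double bond to C9 and a formal positive charge. H8 sits on B8, and C9 stands two bonds from B8, through N5.

As drawn, from left to right, this step is a hydride shift from boron to carbon in the Lewis adduct of a borane and an imine. The step starts from the Lewis adduct of the borane and the imine, and the B-N bond stays; the saddle point and the path are computed here for that adduct alone, in the gas phase.

Bond by bond: H8-C9 forms, B8-H8 breaks, and C9-N5 drops to a single bond. On the right, B8 and N5 each have three substituents and neither has a formal charge.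

Now the geometry. How far has H8 travelled between B8 and C9 at the saddle point? H8 starts out on boron, with B8-H8 measuring 1.22 Å at the reactant end of the path. The optimised saddle point has H8-C9 at 1.89 Å and B8-H8 at 1.27 Å at the transition state. The new bond ends with H8-C9 measuring 1.09 Å at the product end of the path.

Charges are IAO charges and bond orders are Wiberg bond orders in the IAO basis, at B3LYP-D3(BJ)/def2-SVP. How far has each bond changed at the saddle point? The calculation finds that H8-C9 has made 12% of its change in bond order at the transition state, and B8-H8 has made 20% of its change in bond order. On average the two forming and breaking bonds stand at 16% of their change in bond order.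

What about the bonds C9-N5 and B8-N5? The saddle point has C9-N5 with a bond order of 1.49 and B8-N5 with a bond order of 0.64.

Where between reactant and product does that put the saddle point? This is an early transition state, and the path runs in one stage.

How high is the climb? The setting, unless another is named: free energy (low modes after Grimme, 1 atm), ωB97M-V/def2-TZVP//B3LYP-D3(BJ)/def2-SVP, the gas phase, with a barrier measured from the reactant at its lowest located minimum. On the computed surface, level after level on the same structures (the saddle point and the minima on both sides, from B3LYP-D3(BJ)/def2-SVP), the barrier in free energy (low modes after Grimme, 1 atm) above the reactant at its lowest located minimum in the gas phase reads 30.4 kcal/mol at B3LYP-D3(BJ)/def2-SVP, 30.5 kcal/mol at B3LYP-D3(BJ)/6-31G(d), 30.6 kcal/mol at M06-2X/6-311+G(d,p), 30.1 kcal/mol at ωB97X-D/6-311+G(d,p) and 29.6 kcal/mol at ωB97M-V/def2-TZVP.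

Does a continuum medium change the climb? In the calculation, at B3LYP-D3(BJ)/def2-SVP, in electronic energy, the SMD (solvation model based on density) continuum model of acetonitrile in place of the gas phase raises the barrier, counted from the reactant at its lowest located minimum, by 2.5 kcal/mol. For the other solvent, at B3LYP-D3(BJ)/def2-SVP, in electronic energy, the SMD (solvation model based on density) continuum model of toluene in place of the gas phase raises the barrier, counted from the reactant at its lowest located minimum, by 1.4 kcal/mol.

Where does the step end? The computed end point is a reaction energy of -27.0 kcal/mol at ωB97M-V/def2-TZVP//B3LYP-D3(BJ)/def2-SVP in the gas phase, in free energy (low modes after Grimme, 1 atm), between the reactant and the product, each at its lowest located minimum.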